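`N#Cc1cccc([N:9]=[N+:7]=[N-:6])c1.FC(F)C[C:5]#[CH:3]`

Let us start with what is drawn on the board. The azide nitrogen N9 carries an aryl ring, and that ring has a cyano group meta to the azide. N7 stands in the middle of the azide and N6 at its end. The alkyne has a hydrogen on C3, and C5 carries a methylene group that leads to a carbon with two fluorines. We write the whole step out: `N#Cc1cccc([N:9]=[N+:7]=[N-:6])c1.FC(F)C[C:5]#[CH:3]>>N#Cc1cccc(-[n:9]2[n:7][n:6][cH:3][c:5]2CC(F)F)c1`. As drawn, from left to right, this step is a 1,3-dipolar cycloaddition of an azide to an alkyne. Two bonds form, N9-C5 and N6-C3. The product carries a five-membered ring with three nitrogens in a row.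

How high should the climb be? The forecaster reasoned that the meta cyano group would act mostly through induction and that the fluorines would make the alkyne only marginally electron-poor. From the structures one would expect neither partner to be strongly activated. The forecaster reasoned that both partners would have to bend substantially on the way to the saddle point. The forecaster expected the difluoroethyl group beside N9 to push the barrier above that of the other orientation. As for the energy of the whole step, the forecaster reasoned that turning two pi bonds into new single bonds would make it strongly exothermic and that the substituents would change this only slightly. It expected this isomer to be a little less stable than the other one.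

We turn to the calculation: the level is ωB97M-V/def2-TZVP//B3LYP-D3(BJ)/def2-SVP in the gas phase, the energies are given in electronic energy and a barrier is counted from the separated molecules, unless something else is named. For this saddle point we write down a barrier that comes to 20.1 kcal/mol in electronic energy above the separated molecules at ωB97M-V/def2-TZVP//B3LYP-D3(BJ)/def2-SVP in the gas phase. The blind forecast of 25.0 kcal/mol for the barrier in electronic energy above the separated molecules at ωB97M-V/def2-TZVP//B3LYP-D3(BJ)/def2-SVP in the gas phase came out 4.9 kcal/mol too high.

Zero-point energy is the vibrational energy that a molecule keeps even at absolute zero. With that term included we reach a barrier that comes to 20.8 kcal/mol in electronic energy with zero-point energy above the separated molecules at ωB97M-V/def2-TZVP//B3LYP-D3(BJ)/def2-SVP in the gas phase. Enthalpy is the next term on the board, and here we have a barrier that comes to 20.5 kcal/mol in enthalpy above the separated molecules at ωB97M-V/def2-TZVP//B3LYP-D3(BJ)/def2-SVP in the gas phase. Free energy brings a barrier that comes to 33.1 kcal/mol in free energy (harmonic, 1 atm) above the separated molecules at ωB97M-V/def2-TZVP//B3LYP-D3(BJ)/def2-SVP in the gas phase. The low modes come next, and for them we write a barrier that comes to 34.6 kcal/mol in free energy (low modes after Grimme, 1 atm) above the separated molecules at ωB97M-V/def2-TZVP//B3LYP-D3(BJ)/def2-SVP in the gas phase. The standard state is the last thing to change, and it leaves us with a barrier that comes to 31.2 kcal/mol in free energy (harmonic, 1 M) above the separated molecules at ωB97M-V/def2-TZVP//B3LYP-D3(BJ)/def2-SVP in the gas phase. Beside it stands a barrier that comes to 32.7 kcal/mol in free energy (low modes after Grimme, 1 M) above the separated molecules at ωB97M-V/def2-TZVP//B3LYP-D3(BJ)/def2-SVP in the gas phase.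

Where does the step lead? The calculation finds a -62.4 kcal/mol reaction energy in electronic energy between the minima at the two ends of the path at B3LYP-D3(BJ)/def2-SVP in the gas phase. The path has a -65.0 kcal/mol reaction energy in electronic energy between the minima at the two ends of the path at ωB97M-V/def2-TZVP//B3LYP-D3(BJ)/def2-SVP in the gas phase. The step has a -70.3 kcal/mol reaction energy in electronic energy between the separate, relaxed molecules of the two sides at ωB97M-V/def2-TZVP//B3LYP-D3(BJ)/def2-SVP in the gas phase. The blind forecast of -55.0 kcal/mol for the reaction energy in electronic energy between the separate, relaxed molecules of the two sides at ωB97M-V/def2-TZVP//B3LYP-D3(BJ)/def2-SVP in the gas phase came out 15.3 kcal/mol too high.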